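This case turns on what the forecaster could see and what it could not. It had the structures, the bonds that change, the level and the medium; it had no number from the calculation, neither an energy nor a distance. The step is drawn as `C[C:9](O)([NH:7]O)[CH:1](O)[CH3:6]>>C[C:9](O)([CH3:6])[CH:1](O)[NH:7]O`. On the left, C9 carries a methyl group, a hydroxyl group and the hydroxylamino nitrogen N7, and it is joined to C1. C1 carries a hydrogen, a hydroxyl group and the methyl carbon C6. On the right, C6 sits on C9 and N7 sits on C1, and N7 keeps its hydrogen and its hydroxyl group. Both sides hold the same atoms, so the step is an isomerisation. Reading across the arrow, C9-C6 forms and C1-N7 forms, while C1-C6 breaks and C9-N7 breaks. The carbons C1 and C9 stay joined, and the two groups trade places across that link.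

The forecaster judged the step to be a dyotropic exchange of two sigma-bonded groups. The forecaster reasoned that neither migrating group offered a pi system. It argued that the transition state would need two three-centre, two-electron bridges sharing the bond between C1 and C9. The forecaster thought that the two electron pairs would have to spread over these bridges with scant help from the surroundings. It reasoned that lone pairs on the hydroxyl groups and on N7 could ease this somewhat, and that the methyl transfer would be the harder part. The forecaster concluded that the cost of the bridges would outweigh that help. The forecaster inferred one figure for the barrier from this.

The forecaster assumed that reactant and product would lie close in stability. It reasoned that C6 should then stand roughly equidistant from C1 and C9. The forecaster pictured a bridging methyl carbon well beyond a normal single bond and short of nonbonded contact. It expected one common distance for C1-C6 and C9-C6. The forecaster concluded that the transition state would be central.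

The calculation comes next, and energy stands at the head of it. What follows is electronic energy at ωB97M-V/def2-TZVP on geometries from B3LYP-D3(BJ)/def2-SVP in the gas phase wherever nothing else is named, with each barrier counted from the minimum at the reactant end of the path. The step as a whole carries a reaction energy in electronic energy between the minima at the two ends of the path at ωB97M-V/def2-TZVP//B3LYP-D3(BJ)/def2-SVP in the gas phase that comes to -4.2 kcal/mol. At this level the product lies further below the reactant than the forecaster's assumption of close stability suggested. Reaching the saddle point requires a barrier in electronic energy above the minimum at the reactant end of the path at ωB97M-V/def2-TZVP//B3LYP-D3(BJ)/def2-SVP in the gas phase that comes to 99.3 kcal/mol. The blind forecast of 70.0 kcal/mol for the barrier in electronic energy above the minimum at the reactant end of the path at ωB97M-V/def2-TZVP//B3LYP-D3(BJ)/def2-SVP in the gas phase came out 29.3 kcal/mol too low.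

Geometry is the next matter, beginning with the bond that the methyl group leaves. For C1-C6 the optimised structures have a C1-C6 distance of 1.53 Å at the reactant end of the path and a C1-C6 distance of 2.05 Å at the transition state. The forecast of 2.05 Å for C1-C6 came out exactly right, which counts as a hit. On the carbon that receives the methyl group, the path has a C9-C6 distance of 1.53 Å at the product end of the path and a C9-C6 distance of 2.07 Å at the transition state. The forecast of 2.05 Å for C9-C6 came out 0.02 Å too short, which counts as a hit. The nitrogen transfer spans a C9-N7 distance of 1.47 Å at the reactant end of the path and a C9-N7 distance of 2.63 Å at the transition state. Its receiving carbon shows a C1-N7 distance of 2.64 Å and a C1-N7 distance of 1.46 Å at the product end of the path.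

The motion across the saddle point is described by a single imaginary frequency of 697i cm-1. C1-C6 makes up 32% of the stretching of the four forming and breaking bonds in the imaginary mode, and C9-C6 makes up 28% of the stretching of the four forming and breaking bonds in the imaginary mode. C1-N7 makes up 24% of the stretching of the four forming and breaking bonds in the imaginary mode, and C9-N7 makes up 15% of the stretching of the four forming and breaking bonds in the imaginary mode.

How far has each bond come? Bond orders are Wiberg bond orders in the IAO basis and charges are IAO charges, at B3LYP-D3(BJ)/def2-SVP. For the migrating nitrogen the path pairs a charge of -0.25 e on N7 at the reactant end of the path with a charge of -0.64 e on N7 at the transition state. For the carbon receiving it the path pairs a charge of 0.08 e on C1 at the reactant end of the path with a charge of 0.19 e on C1 at the transition state. Of the two bonds that break, the bond order of C1-C6 at the transition state, 0.39, is larger than that of C9-N7, 0.05. Of the two that form, the bond order of C1-N7 at the transition state, 0.10, is smaller than that of C9-C6, 0.37. C9-N7 has made 96% of its change in bond order at the transition state, and C1-C6 has made 62% of its change in bond order. C9-C6 has made 37% of its change in bond order, and C1-N7 has made 8% of its change in bond order. The path has a single stage. Within it, along the path C9-N7 changes before C1-C6, and along the path C1-N7 lags behind C1-C6. On average the four forming and breaking bonds stand at 51% of their change in bond order at the transition state, with a synchronicity of 0.63 at the transition state. As for the position of the saddle point on the path, the blind forecast that the transition state would be central holds: the transition state is central.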